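The forecaster thought of one cyclic transfer on first seeing the drawn step, `C=[C:4](C)[CH2:6][OH:2].NC[CH:9]=[O:1]>>[O:2]=[CH2:6].C=[C:4](C)[CH:9](CN)[OH:1]`. Partner A is `C=[C:4](C)[CH2:6][OH:2]`, which bears O2, C4, C6 and H2, and partner B is `NC[CH:9]=[O:1]`, which bears O1 and C9. I read the bonds off the drawing. Two bonds must form: C4-C9 and H2-O1. Two must break: C6-C4 and O2-H2. C6 and O2 leave as formaldehyde. C9 carries the aminomethyl group on both sides of the arrow.

I follow the forecaster now, one step at a time. The forecaster reasoned that all four changes would run in one motion through a ring of six atoms. The forecaster pictured C4 attacking C9 and H2 crossing to O1. C6 would leave with O2. The forecaster expected such a neutral transfer to be strongly constrained and electronically demanding. It reasoned that the step would get no help from a Lewis acid. It guessed one figure for the barrier from that. The forecaster judged the overall energy change to be close to neutral. It expected neither side to be strongly favoured, so the transition state should be central. The forecaster pictured the proton about midway between the two oxygens. It guessed a length for H2-O1 from that picture. The forecaster expected C6-C4 to be long at the transition state.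

I set those guesses aside and open the calculation. The level is M06-2X/def2-TZVP//B3LYP-D3(BJ)/def2-SVP in the gas phase and the energies are given in electronic energy, unless something else is named; a barrier is counted from the complex of the two partners. I begin with the orbitals of the two partners. The gap from the HOMO of partner B to the LUMO of partner A at B3LYP-D3(BJ)/def2-SVP, 6.9 eV, is larger than the gap from the HOMO of partner A to the LUMO of partner B at B3LYP-D3(BJ)/def2-SVP, 6.1 eV. How high is the climb? One figure comes first: a barrier of 46.2 kcal/mol in electronic energy above the separated molecules at B3LYP-D3(BJ)/def2-SVP in the gas phase. The figure I commit to is a barrier of 59.7 kcal/mol in electronic energy above the complex of the two partners at M06-2X/def2-TZVP//B3LYP-D3(BJ)/def2-SVP in the gas phase. The blind forecast of 42.0 kcal/mol for the barrier in electronic energy above the complex of the two partners at M06-2X/def2-TZVP//B3LYP-D3(BJ)/def2-SVP in the gas phase was 17.7 kcal/mol too low.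

Where does the step end? The step as a whole carries a reaction energy in electronic energy between the minima at the two ends of the path at M06-2X/def2-TZVP//B3LYP-D3(BJ)/def2-SVP in the gas phase that comes to 6.3 kcal/mol. At this level and between these minima, the step is more uphill than the forecaster's guess of close to neutral. What does the climb cost each partner? The electronic distortion energy of partner A at B3LYP-D3(BJ)/def2-SVP in the gas phase, 73.3 kcal/mol, is larger than that of partner B, 23.7 kcal/mol. Against that stands an electronic interaction energy of -50.9 kcal/mol between the two distorted partners at the transition state at B3LYP-D3(BJ)/def2-SVP in the gas phase.

Now the top of the climb. The structure there has a single imaginary frequency of 1008i cm-1. O2-H2 makes up 53% of the stretching of the four forming and breaking bonds in the imaginary mode, and H2-O1 makes up 38% of the stretching of the four forming and breaking bonds in the imaginary mode.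

I take the new bond to O1 next. The computed path has H2-O1 measuring 0.97 Å at the product end of the path and H2-O1 measuring 1.13 Å at the transition state. The forecast of 1.30 Å for H2-O1 was 0.17 Å too long. Then I take the breaking carbon-carbon bond. The optimised structures have C6-C4 measuring 1.51 Å at the reactant end of the path and C6-C4 measuring 1.79 Å at the transition state. The forecast of 2.20 Å for C6-C4 was 0.41 Å too long. The remaining two come in as C4-C9 measuring 1.89 Å and O2-H2 measuring 1.28 Å.

How far has each bond come? By bond order is meant the Wiberg bond order in the IAO basis, by charge the IAO charge, at B3LYP-D3(BJ)/def2-SVP. The bond order of C6-C4 at the transition state, 0.64, is larger than that of O2-H2, 0.36. On the forming side, the bond order of C4-C9 at the transition state, 0.56, and that of H2-O1, 0.51, are about the same. The two carbon-oxygen bonds have a C6-O2 bond order of 1.29 at the transition state and a C9-O1 bond order of 1.25. I check the aldehyde oxygen as well, and it carries -0.38 e on O1 at the reactant end of the path and -0.49 e on O1 at the transition state. Now the progress of each bond. C6-C4 has made 36% of its change in bond order. At the transition state, C4-C9, H2-O1 and O2-H2 are about equally far along. The four forming and breaking bonds have made 53% of their change in bond order on average at the transition state, and the calculation has a synchronicity of 0.89 at the transition state. The path runs in one stage. The blind forecast that the transition state would be central holds: the saddle point is central.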